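What exactly changes in this molecule when its azide group and the ring nitrogen beside it react?

Begin with the groups in the drawing, `COC(OC)c1ccc[n:8][c:9]1[N:1]=[N+:7]=[N-:4]>>COC(OC)c1ccc[n:8]2[c:9]1[n:1][n:7][n:4]2`: the azide chain N1, N7, N4 is attached through N1 to C9 of a pyridine ring, the ring nitrogen N8 stands next to C9 and carries no substituent, and the ring carbon on the other side of C9 carries a dimethoxymethyl group. The step drawn here, read from left to right, is an azide-tetrazole ring closure.

The left side is one neutral molecule, a substituted pyridine. In its azide chain, N7 bears a formal plus charge, N4 bears a formal minus charge, and N4 is the end of the chain, bonded to N7 alone. The right side, `COC(OC)c1ccc[n:8]2[n:4][n:7][n:1][c:9]12`, is again one molecule, now a fused bicycle: a five-membered ring of four nitrogens and one carbon shares an edge with the six-membered ring. N8 and C9 are the two shared atoms. The new bond on the product side is N8-N4, which joins the end of the chain to the pyridine nitrogen. No bond is gone in the drawing. C9-N1, a single bond on the left, gains double-bond character on the right. The drawing of the product carries no formal charges, and N8 now has three bonded neighbours.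

Reaction energies are differences between the reactant and the product, each at its lowest located minimum; both levels are run on one set of geometries, from B3LYP-D3(BJ)/def2-SVP; electronic energies in the gas phase are used throughout. The reaction energy of this step is 0.8 kcal/mol at B3LYP/def2-SVP, 0.7 kcal/mol at B3LYP-D3(BJ)/def2-SVP; that is a shift of -0.1 kcal/mol. Over 401 counted steps of this class, the same change of level shifts the reaction energy by -0.8 kcal/mol in the median, by -1.2 kcal/mol to -0.3 kcal/mol in eight of ten; among those counted, this step lies over that span. For a further step of this class, take 0.8 kcal/mol off the value at B3LYP/def2-SVP, and the result estimates its reaction energy at B3LYP-D3(BJ)/def2-SVP, usually to within 0.5 kcal/mol, that span's farthest reach from its median; the margin is on the shift between the two levels alone, not on how accurate either level is. Worked on this step, 0.8 kcal/mol less 0.8 kcal/mol makes 0.0 kcal/mol, against 0.7 kcal/mol at B3LYP-D3(BJ)/def2-SVP, a gap of 0.7 kcal/mol, outside the margin.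

How often such an estimate holds was counted on some computed cases of the class; for further cases it may hold less often.

With the geometries unchanged, a better level, ωB97M-V/def2-TZVP, gives this step a reaction energy of -4.8 kcal/mol. In electronic energy the step is therefore downhill, not uphill.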